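Question: which bonds change in `CCOC(=O)[C:1]#[N+:8][S-:2].FC(F)(F)[C:3]#[CH:6]>>CCOC(=O)[c:1]1[n:8][s:2][cH:6][c:3]1C(F)(F)F`, and how high is the barrier of this step?

In the first reactant the ethyl ester group sits directly on C1, and C1 is the end of a chain of three atoms. C1 carries a triple bond to N8, which bears the formal plus charge, and N8 is singly bonded to S2, which bears the formal minus charge. The second reactant, `[CH:6]#[C:3]C(F)(F)F`, has its own triple bond between C3 and C6. The trifluoromethyl group sits on C3, and C6 carries a hydrogen. The chain thus offers two ends, C1 and S2, and the triple bond offers two carbons, C3 and C6.

The two alkyne carbons differ, so two ring products can be drawn. The product here has the trifluoromethyl carbon bonded to the ester-bearing carbon. Reading the product atom by atom, C1 is bonded to C3, so C1-C3 forms, and S2 is bonded to C6, so S2-C6 forms. These two new bonds close a five-membered ring of three carbons, one nitrogen and one sulfur. Every atom of both reactants is found in the product, and nothing leaves. The ester group and the trifluoromethyl group stand on neighbouring ring carbons, and the hydrogen stands on the ring carbon next to sulfur. Both triple bonds of the reactants have become ring bonds as drawn, and the formal charges on nitrogen and sulfur are gone. Both new bonds belong to the same step, from the complex of the reactants to the ring. What remains to ask is the height of the saddle point of this step.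

Each number in a solvent rests on single points at the gas-phase geometries, in electronic energy at B3LYP-D3(BJ)/def2-SVP, and is set against the gas phase; the barrier is counted from the complex of the two partners; up to 0.5 kcal/mol counts as about the same.

For this step the calculation gives a barrier of 9.9 kcal/mol in the gas phase.

The ester group stays on C1 throughout the step as drawn, and the trifluoromethyl group stays on C3.

Acetonitrile raises the barrier by 0.1 kcal/mol in the conductor-like model and raises it by 0.3 kcal/mol in SMD: both count as about the same as in the gas phase.

The ethyl part of the ester takes no share in the bond changes as drawn.

Toluene leaves the barrier unchanged to the tenth of a kcal/mol in the conductor-like model and raises it by 0.5 kcal/mol in SMD: both count as about the same as in the gas phase.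

The hydrogen stays on C6 as drawn, on both sides of the reaction.

In the conductor-like model the barrier comes out about the same in acetonitrile and in toluene: 0.1 kcal/mol apart.

Nitrogen and sulfur remain bonded to each other, and in the product they stand side by side in the ring.

Charges are IAO charges.

The labelled atoms are the ester-bearing carbon C1, the nitrogen N8 and the sulfur S2 of the first reactant, with the trifluoromethyl-bearing carbon C3 and the hydrogen-bearing carbon C6 of the second: C1-C3 and S2-C6 form, and C1-N8 and C3-C6 go down in bond order.

At the transition state the labelled atoms bear 0.17 e more charge, signs aside, than at the reactant end of the path.

In every 100 steps computed alike whose labelled atoms bear over 0.10 e more charge, signs aside, at the transition state, acetonitrile in the conductor-like model lowers the barrier in 64, raises it in 15 and leaves it about the same in 21: this step belongs to the 21 with about the same barrier; in SMD acetonitrile leaves this step's barrier about the same.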